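Note for later: start with what hangs on the reacting atoms in `[Cl:6][C:3][Cl:4].O=C(C(F)(F)F)[C:1]#[C:9]c1ccccc1>>O=C(C(F)(F)F)[C:1]1=[C:9](c2ccccc2)[C@:3]1([Cl:6])[Cl:4]`. The carbene carbon C3 carries two chlorines, Cl4 and Cl6, and those are its only neighbours in `Cl[C]Cl`; it has no hydrogen. In the alkyne `O=C([C:1]#[C:9]c1ccccc1)C(F)(F)F` the reacting atoms are the two ends of the triple bond, C1 and C9, and neither end has a hydrogen either. C1 carries a trifluoroacetyl group: the carbonyl carbon is bonded straight to C1, and that carbonyl carbon bears the oxygen and the trifluoromethyl group. C9 carries a phenyl ring, bonded directly through one ring carbon. So the two ends of the triple bond are differently substituted, a ketone carbonyl next to C1 and an aryl ring on C9. The drawn structures show no formal charge on any atom.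

As drawn, from left to right, this step is an addition of a singlet carbene to an alkyne (a cyclopropene forms).

Now the bookkeeping, reading the drawing from reactants to product. C3-C1 forms and C3-C9 forms, so two bonds form, and both of them end on C3. C1-C9 stays in place as a bond: it is drawn triple in the alkyne and double in the product. Nothing breaks as drawn. The two chlorines are still on C3 in the product, so C3 goes from two neighbours to four: Cl4, Cl6, C1 and C9. C1 goes from two neighbours to three: the carbonyl carbon, C9 and C3. C9 likewise: the phenyl carbon, C1 and C3.

The product `O=C([C:1]1=[C:9](c2ccccc2)[C:3]1([Cl:6])[Cl:4])C(F)(F)F` holds a three-membered ring. Its members are C1, C9 and C3, with the double bond between C1 and C9 and both chlorines on C3. The substituents stay where they were: the trifluoroacetyl group on C1, the phenyl ring on C9. Inside those two groups the drawing changes nothing: the carbonyl stays a carbonyl, and the trifluoromethyl group and the six-membered phenyl ring look the same on both sides of the arrow.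

Counted from the complex of the two partners, the energies are electronic, at B3LYP-D3(BJ)/def2-SVP in the gas phase; how far a bond has come is measured by the share made of its change in Wiberg bond order from end to end of the path. 3.6 kcal/mol up to the saddle point, -67.5 kcal/mol from end to end of the path. At the saddle point C3-C1 measures 2.63 Å (bond order 0.16) and C3-C9 measures 2.27 Å (bond order 0.22). On the mean the two forming bonds have come 18% of their way at the saddle point; the 83 steps of its class computed alike show a median of 25%, eight of ten between 19% and 36%: this step lies at the lower edge of that span, within a point of its end. Up to a reaction energy of -66.5 kcal/mol, their median, these steps make up the more downhill half, with saddle points at a median of 25%; the other half at 28%: in this class the bonds have come less far at the saddle points of the more downhill steps; this step is of the more downhill half. Three classes computed alike, in the order of their median reaction energies, each with that median and with the median of how far the bonds have come at its saddle points: this step's class, 83 steps: -66.5 kcal/mol, 25%; a four-centre beta-elimination of a 2-substituted ethylsilane, 33 steps: -6.3 kcal/mol, 54%; an ester pyrolysis (syn elimination of an acid from a carboxylic or carbonic ester), 68 steps: +9.2 kcal/mol, 53%. Within 11 points of the median of this step's class: there lie eight of ten or more of its steps, and so much a next step of the class has to allow for; less far the more downhill that next step is.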